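The two bonds at stake in `c1(C)cc(C)nc(N(CC[N:8](C(C)C)C(C)C)C(=O)N(C)C)c1.[CH3:2][Br:1]>>c1(cc(nc(N(CC[N+:8](C(C)C)(C(C)C)[CH3:2])C(=O)N(C)C)c1)C)C.[Br-:1]` are N8-C2, which forms, and C2-Br1, which breaks. In kind, the step is a substitution of halide by a tertiary amine. N8 carries two isopropyl groups and a two-carbon chain, and it bears no hydrogen. C2 carries three hydrogens besides Br1, which is its only heavy neighbour in the bromomethane. The chain ties N8 to a second nitrogen, which bears a dimethylpyridine ring and a carbonyl group that ends in a dimethylamino group. Of the four nitrogens of the substrate, only N8 gains a new bond in the product. There N8 carries four carbon substituents, the new one being the methyl group of C2, and Br1 stands alone as bromide.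

How long are N8-C2 and C2-Br1 at the saddle, how far has each bond changed there, which partner gives up charge, and how large is the barrier? The transition state shows lengths of 2.07 Å for N8-C2 and 2.42 Å for C2-Br1 at the transition state. Against these stand a C2-Br1 distance of 1.94 Å in the path's first minimum and an N8-C2 distance of 1.50 Å at the end of the path. What are the bond orders at the saddle point? Wiberg bond orders and charges were computed with GFN2-xTB. The computed structure carries a bond order of 0.32 for N8-C2 in the transition state and a bond order of 0.61 for C2-Br1. Which partner gives electrons to the other? The substrate has given up charge at the saddle point, and the bromomethane has taken up charge at the saddle point.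

That leaves the height of the step. The measure is gas-phase electronic energy, from the partners' complex, unless noted. Behind the energies and coordinates stands a neural network potential named OrbMol v2. The calculation returns a 24.6 kcal/mol barrier. The path was followed from a single initial conformer. The potential was trained to match ωB97M-V in def2-TZVPD.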